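In `C[C:8](=[CH2:5])[CH-:9][N+:7]#[C:1]c1ccccc1F>>C[C:8]1=[CH:9][N:7]=[C:1](c2ccccc2F)[CH2:5]1`, the nitrile carbon C1 carries an ortho-fluorophenyl group: the fluorine stands on the ring carbon next to the one bound to C1. The carbanion carbon C9 carries one hydrogen and a vinyl group, whose inner carbon C8 bears a methyl group and whose methylene end is C5. The reactant is a nitrile ylide. N7, with a formal positive charge, stands between C1, to which it is triply bonded, and C9, which holds the formal negative charge. The atoms C1, N7, C9, C8 and C5 make up an open chain, with the carbon-carbon double bond of the vinyl group at one end and the aryl-bearing C1 at the other. The new bond C1-C5 forms between the two ends of this chain. In the same step, C1-N7 goes from a triple to a double bond, C9-C8 rises to a double bond, and C8-C5 drops to a single bond. N7 and C9 carry no formal charge in the product, and C5 is now a methylene group bound to C1 and C8. The new ring of the product has five atoms, one of them nitrogen.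

53 reactions that we have computed ourselves make up a card (the numbers of one class's reactions, counted together) of this reaction's class: each is, as drawn, a 1,5-electrocyclisation of a C-vinyl nitrile ylide; without exception they start from a nitrile ylide with a prop-1-en-2-yl group on the carbanion carbon and a carbon group on the nitrile carbon, a C-vinyl nitrile ylide with methyl on the nitrile carbon and a group on the inner carbon of the vinyl group or a C-vinyl nitrile ylide with a para-substituted phenyl ring on the nitrile carbon. The setting: electronic energy, ωB97M-V/def2-TZVP//B3LYP-D3(BJ)/def2-SVP, the gas phase; a barrier is measured from the minimum at the reactant end of the path. The card's median barrier is 9.9 kcal/mol, and eight of ten of its barriers lie between 9.1 kcal/mol and 10.8 kcal/mol. On its own members, one left out at a time, the card's estimate errs by 0.6 kcal/mol on the mean and stays within two kcal/mol for 100% of them. Left out in its turn, this reaction is given 9.9 kcal/mol. This reaction's barrier from the calculation itself is 9.6 kcal/mol. Held against the range that eight in ten of the card's barriers fill, this barrier lies inside it. The estimate missed by 0.3 kcal/mol, too high; that is smaller than the card's mean error of 0.6 kcal/mol. At the saddle point, C1-C5 spans 2.43 Å to 2.46 Å over the card's middle eight tenths, is estimated at 2.45 Å and calculated at 2.45 Å.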